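Question: how high is the barrier for closing `C=C(/C=C\O)N(C)N` to `C=C1[CH-][C@@H](O)[N@+]1(C)N`, and how does that number move when the level of theory is changed on fixed geometries?

Start from the structures as drawn. In the labelled reactant `C=C(/[CH:9]=[CH:7]\O)[N:6](C)N`, N6 is a neutral nitrogen that carries a methyl group and an amino group and is attached to a carbon bearing a terminal methylene group. That same carbon is bonded to C9, and C9 is drawn with a double bond to C7. C7 carries the hydroxyl group. N6 and C7 are therefore the two ends of a chain of four atoms: N6, the methylene-bearing carbon, C9, C7.

In the labelled product `C=C1[CH-:9][C@@H:7](O)[N@+:6]1(C)N`, N6-C7 forms, and C7-C9 drops to a single bond. N6 now has four substituents and a formal positive charge, C9 bears a formal negative charge, and C7 has become a stereocentre that keeps its hydroxyl group. At the saddle point the reacting atoms form a ring of four atoms. The whole change reads `C=C(/[CH:9]=[CH:7]\O)[N:6](C)N>>C=C1[CH-:9][C@@H:7](O)[N@+:6]1(C)N`.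

The saddle point and the minima on both sides of it were optimised at B3LYP-D3(BJ)/def2-SVP in the gas phase; every other level is a single point on those geometries. What is open is this: how high is the climb from a neutral chain to a charge-separated ring, and by how much does each change of level move it?

Before any energy, the convention: energies are given in electronic energy at B3LYP-D3(BJ)/def2-SVP in the gas phase, unless something else is named, and a barrier is counted from the minimum at the reactant end of the path.

The shifts come next, one level after another. Leaving out the dispersion term and keeping everything else is one such change: in electronic energy in the gas phase, the change from B3LYP-D3(BJ)/def2-SVP to B3LYP/def2-SVP//B3LYP-D3(BJ)/def2-SVP moves the barrier, counted from the minimum at the reactant end of the path, by 0.3 kcal/mol, which counts as about the same. Going on to the next level, the calculation gives the following: in electronic energy in the gas phase, the change from B3LYP-D3(BJ)/def2-SVP to M06-2X/def2-TZVP//B3LYP-D3(BJ)/def2-SVP moves the barrier, counted from the minimum at the reactant end of the path, by 0.1 kcal/mol, which counts as about the same. For the remaining level, in electronic energy in the gas phase, the change from B3LYP-D3(BJ)/def2-SVP to ωB97M-V/def2-TZVP//B3LYP-D3(BJ)/def2-SVP lowers the barrier, counted from the minimum at the reactant end of the path, by 1.6 kcal/mol.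

Now the barriers themselves, in the same order. According to the calculation, on the geometries optimised at B3LYP-D3(BJ)/def2-SVP, the saddle point's and those of the minima on both sides, the barrier in electronic energy above the minimum at the reactant end of the path in the gas phase comes to 60.6 kcal/mol at B3LYP-D3(BJ)/def2-SVP, 60.8 kcal/mol at B3LYP/def2-SVP, 60.7 kcal/mol at M06-2X/def2-TZVP and 59.0 kcal/mol at ωB97M-V/def2-TZVP.

The reaction energies answer a separate question, namely where the closed product lies relative to the open chain. At the geometry's own level the calculation gives a reaction energy of 50.5 kcal/mol in electronic energy between the minima at the two ends of the path at B3LYP-D3(BJ)/def2-SVP in the gas phase. The single points then give a reaction energy of 51.0 kcal/mol in electronic energy between the minima at the two ends of the path at B3LYP/def2-SVP//B3LYP-D3(BJ)/def2-SVP in the gas phase. Next comes a reaction energy of 46.8 kcal/mol in electronic energy between the minima at the two ends of the path at M06-2X/def2-TZVP//B3LYP-D3(BJ)/def2-SVP in the gas phase. The series closes with a reaction energy of 46.3 kcal/mol in electronic energy between the minima at the two ends of the path at ωB97M-V/def2-TZVP//B3LYP-D3(BJ)/def2-SVP in the gas phase.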